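`[H]/N=C1/C[C@H:3]2[CH-:1][N@@+:4]12C`

The bonds of this step change within a ring of three reacting atoms at the saddle point, C1, C3 and N4, in the reaction `[H]/N=C1/C[C@H:3]2[CH-:1][N@@+:4]12C>>[H]/N=C1/C[CH:3]=[CH:1][N:4]1C`. The bonds that change in this step: a carbon-nitrogen bond breaks and a carbon-carbon single bond becomes a double bond; the members of its class, steps that start from one molecule, drawn from a public data set and recomputed here, share this pattern. In the steps of one class the same bonds change and the same ones share an atom; the members have at most 10 non-hydrogen atoms. The reactant is a fused bicycle that is neutral overall and carries two formal charges. N4 bears the positive charge and has four bonds to carbon: to C1, to C3, to a methyl group and to the ring carbon of an imine group. C1 bears the negative charge and one hydrogen, and it is bonded to N4 and C3. C3 bears one hydrogen and a methylene group, and it is a stereocentre, as is N4. C1, C3 and N4 make up a three-membered ring in the drawing. That ring shares the N4-C3 bond with a four-membered ring of N4, C3, the methylene carbon and the imine carbon, whose nitrogen carries one hydrogen outside the ring. In the step, N4-C3 breaks and C1-C3 rises to a double bond. What is new in the product is an uncharged five-membered ring: N4 now has three bonds to carbon, and C1 and C3 each carry one hydrogen on the new double bond. In this class one molecule passes through the saddle point; its barriers here are measured from the minimum at the reactant end of the path, at B3LYP-D3(BJ)/def2-SVP, gas phase, on that level's own geometries and harmonic frequencies. To the electronic barrier is added the change in zero-point energy, the energy that a molecule's vibrations keep even at absolute zero. This step's barrier is 7.3 kcal/mol in electronic energy and 6.6 kcal/mol with zero-point energy: a correction of -0.7 kcal/mol. The class is counted over 74 steps: their median correction is -1.1 kcal/mol, and four in five of them fall between -1.4 kcal/mol and -0.7 kcal/mol; the step told here lies at the upper end of that range. A margin of 0.4 kcal/mol around the electronic barrier less 1.1 kcal/mol took in at least four in five of these steps: keep it for a further step. The rule's answer for this step is 6.2 kcal/mol, the calculated barrier 6.6 kcal/mol; they part by 0.4 kcal/mol: inside the margin.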